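`c1cc(-c2ccoc2)[n:5][c:9]([N:7]=[N+:4]=[N-:6])c1>>c1cc(-c2ccoc2)[n:5]2[n:6][n:4][n:7][c:9]2c1`

`CC(=O)OCc1ccc[c:9]([N:7]=[N+:4]=[N-:6])[n:5]1>>CC(=O)OCc1ccc[c:9]2[n:7][n:4][n:6][n:5]12`

The pair shown is made of two reactions of a single class: each time, from left to right as drawn, an azide-tetrazole ring closure.

Common to both: the left-hand side is a pyridine ring with an azide group on C9. The azide chain runs N7, N4, N6, with N7 bonded to C9 and N6 at the free end. N5 is the ring nitrogen next to C9. Formal charges sit on the azide, plus on N4 and minus on N6. The right-hand side is a tetrazole fused to the pyridine ring, with no formal charges left. Its new five-membered ring holds four nitrogens and one carbon. The one new bond is N5-N6, and it closes that ring. As drawn, no bond is gone.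

Now the group that changes. The 3-furyl member carries a furan ring, joined through one of its ring carbons. The acetoxymethyl member carries an acetoxymethyl group, joined through its methylene carbon. Both groups stand on the same unlabelled ring carbon, the one bonded to N5 on the side away from C9. On the left-hand side the group is therefore one atom off N5, and on the right-hand side it has the same place, with N5 now shared by both rings.

For both members the reaction energy is taken between the reactant and the product, each at its lowest located minimum, right-hand side less left-hand side; two reaction energies within 1.0 kcal/mol of each other are too close to call; otherwise the more negative one is named as the lower; the structures of reactants and products were optimised once, at B3LYP-D3(BJ)/def2-SVP, and both levels use them; the reaction energies compared are electronic ones, for the gas phase.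

The 3-furyl member's reaction energy at B3LYP/def2-SVP amounts to 1.4 kcal/mol, the acetoxymethyl member's to 1.4 kcal/mol: to the tenth the two values agree, too close to call.

The 3-furyl member has a reaction energy of 0.0 kcal/mol at B3LYP-D3(BJ)/def2-SVP, the acetoxymethyl member one of 1.2 kcal/mol: a difference of 1.2 kcal/mol, and the 3-furyl member lies lower.

Run the acetoxymethyl member's reaction forwards and the 3-furyl member's backwards, on paper: the energy of that exchange is the acetoxymethyl member's reaction energy less the 3-furyl member's.

From B3LYP/def2-SVP to B3LYP-D3(BJ)/def2-SVP, -1.4 kcal/mol is the shift of the 3-furyl member's reaction energy and -0.2 kcal/mol that of the acetoxymethyl member's; the difference was 0.0 kcal/mol and becomes +1.2 kcal/mol: a change of 1.2 kcal/mol.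

In this class, where 447 pairs of 391 reactions are counted, this change of level shifts a reaction energy by 0.7 kcal/mol and the difference within a pair by 0.1 kcal/mol, median sizes; in eight pairs out of ten the difference changes by at most 0.1 kcal/mol; 166 pairs can be ranked at B3LYP/def2-SVP, and at B3LYP-D3(BJ)/def2-SVP the ranking is unchanged in 159, reversed in none and lost, as too close, in 7; this pair was itself counted for the class.

For one more pair from the class, take the difference at B3LYP-D3(BJ)/def2-SVP to be its value at B3LYP/def2-SVP: within 0.1 kcal/mol of that value eight times out of ten; in 159 of the 166 ranked pairs the lower member stays the same; single reaction energies are shifted at least twice as much, 0.7 kcal/mol against 0.1 kcal/mol in the median; the accuracy of either level is not what these counts test.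

This pair's own difference changes by 1.2 kcal/mol between the two settings, outside the rule's 0.1 kcal/mol; and a ranking is possible at B3LYP-D3(BJ)/def2-SVP (the 3-furyl member lower) but not at B3LYP/def2-SVP.

How often such an estimate holds was counted on some computed cases of the class; for further cases it may hold less often.

With the geometries unchanged, a better level, ωB97M-V/def2-TZVP, gives reaction energies of -4.7 kcal/mol for the 3-furyl member and -4.6 kcal/mol for the acetoxymethyl member. By those values the two reaction energies are too close to rank. In electronic energy the step for the acetoxymethyl member is therefore downhill, not uphill.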